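A: The step as drawn is `c1c([c:4]c(N(C(OC2CCCCC2)=O)C[CH:3]=[CH2:2])c(n1)C)-c1ncc2nc(sc2c1)NC(=O)C>>O(C1CCCCC1)C(N1c2c(ncc([c:4]2[C@@H:3](C1)[CH2:2])-c1cc2c(cn1)nc(s2)NC(C)=O)C)=O`. C4 is the ring carbon with the open valence. One of its ring neighbours bears the fused bicyclic group with the acetamido substituent, and the other bears a nitrogen. Next to that nitrogen-bearing carbon sits a ring carbon with a methyl group.

B: What hangs on the nitrogen?

A: A cyclohexyl carbamate group and the allyl group. The allyl methylene is joined to C3, and C3 is double-bonded to the terminal carbon C2.

B: What has to change?

A: C3-C4 forms, and C2-C3 falls to a single bond. The new ring holds C4, C3, the allyl methylene carbon, the nitrogen and the ring carbon bearing that nitrogen. In the product, C2 is a methylene end with the open valence. Read left to right, the step is a five-membered ring closure by an aryl radical on an allyl group.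

B: The drawing names C3 as the carbon that meets C4. How far apart are those two atoms at the transition state?

A: The calculation returns C3-C4 of length 2.28 Å in the transition structure and a C3-C4 distance of 1.52 Å at the product end.

B: And how much has C2-C3 stretched at that point?

A: The optimised structures have C2-C3 of length 1.32 Å at the path's reactant end, a C2-C3 distance of 1.35 Å at the transition state and a C2-C3 distance of 1.48 Å at the end of the path.

B: How high is the climb to that transition state?

A: Here energies are gas-phase free energy (low modes treated after Grimme, at 298 K and 1 atm), counted from the minimum on the reactant side. OrbMol v2 (a neural network potential) yielded coordinates and energies. The closure has a barrier of 4.1 kcal/mol. The path began from a single starting conformer.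

B: And where does the product lie?

A: The step comes out with a reaction energy of -29.8 kcal/mol from the first minimum to the last. The potential stands in for ωB97M-V in def2-TZVPD.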